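Let us start with what is drawn. The diene `[CH2:3]=[CH:4]/[CH:8]=[CH:5]/F` carries a fluorine on C5 and nothing but hydrogens on C3. Its partner `CC(=O)/[CH:6]=[CH:9]/Cl` has an acetyl group on C6 and a chlorine on C9. C3-C6 forms and C5-C9 forms, so a ring closes, and the product `CC(=O)[C@H:6]1[CH2:3][CH:4]=[CH:8][C@@H:5](F)[C@@H:9]1Cl` has the fluorine and the chlorine on neighbouring ring carbons. C3-C4, C8-C5 and C6-C9 each drop to a single bond, and C4-C8 rises to a double bond. At the transition state the reacting atoms make a ring of six, endo, with the diene s-cis.

What would one say before any number? The forecaster reasoned that the fluorine polarises the diene toward C3 and that the acetyl group leaves C9 short of electrons. It reasoned that the natural pairing would therefore join C3 to C9, so the pairing at hand should cost extra activation energy. It expected the two halogen-bearing carbons to repel each other as they meet, and it thought that the chlorine would temper the enone. For the reaction energy, the forecaster argued that trading two pi bonds for two sigma bonds should release much energy, and it expected the vicinal halogens to take some of that back.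

Now we need a convention: barriers are counted from the separated molecules; unless something else is named they are given in electronic energy, in the gas phase, at ωB97M-V/def2-TZVP//B3LYP-D3(BJ)/def2-SVP. For this saddle point we get a barrier in electronic energy above the separated molecules at ωB97M-V/def2-TZVP//B3LYP-D3(BJ)/def2-SVP in the gas phase that comes to 17.5 kcal/mol. On the climb, the blind forecast of 24.0 kcal/mol for the barrier in electronic energy above the separated molecules at ωB97M-V/def2-TZVP//B3LYP-D3(BJ)/def2-SVP in the gas phase was 6.5 kcal/mol too high. The other side of the step shows a reaction energy in electronic energy between the separate, relaxed molecules of the two sides at ωB97M-V/def2-TZVP//B3LYP-D3(BJ)/def2-SVP in the gas phase that comes to -47.6 kcal/mol. The blind forecast of -34.0 kcal/mol for the reaction energy in electronic energy between the separate, relaxed molecules of the two sides at ωB97M-V/def2-TZVP//B3LYP-D3(BJ)/def2-SVP in the gas phase was 13.6 kcal/mol too high.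

Next we change the kind of energy and keep the zero. With vibrations in their ground state, going from electronic energy to electronic energy with zero-point energy at B3LYP-D3(BJ)/def2-SVP in the gas phase raises the barrier, counted from the separated molecules, by 1.7 kcal/mol. The enthalpy of activation is the heat content of the transition state minus that of the starting point, thermal energy included. Here going from electronic energy to enthalpy at B3LYP-D3(BJ)/def2-SVP in the gas phase moves the barrier, counted from the separated molecules, by 0.8 kcal/mol, which counts as about the same. Then comes the free energy, where going from electronic energy to free energy (harmonic, 1 atm) at B3LYP-D3(BJ)/def2-SVP in the gas phase raises the barrier, counted from the separated molecules, by 15.2 kcal/mol. With the low modes treated after Grimme, going from electronic energy to free energy (low modes after Grimme, 1 atm) at B3LYP-D3(BJ)/def2-SVP in the gas phase raises the barrier, counted from the separated molecules, by 15.8 kcal/mol. Moving the harmonic value to the other standard state, we write down a barrier in free energy (harmonic, 1 M) above the separated molecules at ωB97M-V/def2-TZVP//B3LYP-D3(BJ)/def2-SVP in the gas phase that comes to 30.8 kcal/mol.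

Finally, where do we begin counting? The two partners form a complex, and from there the calculation has a barrier in electronic energy above the complex of the two partners at ωB97M-V/def2-TZVP//B3LYP-D3(BJ)/def2-SVP in the gas phase that comes to 20.0 kcal/mol.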